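On seeing `O=[c:2]1[o:9][n:8][c:4](-[c:6]2ccc(Oc3ccccc3)cc2)[o:5]1>>O=[C:2]=[O:9].c1ccc(Oc2cc[c:6]([N:8]=[C:4]=[O:5])cc2)cc1`, the forecaster thought of a five-membered ring that would come apart while the aryl group moved. The step drawn here, read from left to right, is a loss of carbon dioxide from a dioxazolone to an isocyanate (the Lossen type). The drawn ring runs through C2, O9, N8, C4 and O5, with a carbonyl oxygen outside the ring on C2. An aryl group with a phenoxy group at its para position is joined through C6 to C4. Three bonds break, C6-C4, N8-O9 and C2-O5, and one forms, C6-N8. C2 departs with O9 as carbon dioxide, and C4, N8 and O5 end up in the isocyanate.

The forecaster reasoned that the weak N8-O9 bond and the carbonate-like C2 would make ring opening the leading motion. The forecaster reasoned that the two ring cleavages would leave nitrogen electron-deficient and that the aryl group would then shift to N8. The forecaster pictured C6 bridging C4 and N8 at the transition state. That bridge should stabilize the electron deficiency on nitrogen. C6-C4 should be stretched there beyond a normal aryl-carbon bond, and C6-N8 should still be long. N8-O9 and C2-O5 should already be far advanced in breaking. The forecaster concluded that the transition state would be central overall. The para-phenoxy group should make the aryl a better migrating group and should lower the barrier a little. The forecaster judged the height of the barrier from the conditions it assumed for decompositions of this kind.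

The calculation takes up these questions one at a time, beginning with the geometry. It locates a saddle point with a single imaginary frequency of 451i cm-1. The bond that ties the aryl group to the ring carbon is the natural place to begin. The optimised structures have a C6-C4 distance of 1.45 Å at the reactant end of the path and a C6-C4 distance of 1.52 Å at the transition state. The forecast of 1.78 Å for C6-C4 is 0.26 Å longer than the calculated value. The aryl carbon and the nitrogen stand at a C6-N8 distance of 2.12 Å. The forecast of 2.05 Å for C6-N8 is 0.07 Å shorter than the calculated value and counts as a hit. The end point of this bond is a C6-N8 distance of 1.39 Å at the product end of the path.

The two ring bonds are still to be examined. The nitrogen-oxygen bond runs from an N8-O9 distance of 1.41 Å at the reactant end of the path to an N8-O9 distance of 1.96 Å at the transition state. The carbon-oxygen bond of the ring runs from a C2-O5 distance of 1.38 Å at the reactant end of the path to a C2-O5 distance of 2.01 Å at the transition state.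

For a second measure of these bonds, by bond order is meant the Wiberg bond order in the IAO basis, by charge the IAO charge, at B3LYP-D3(BJ)/def2-SVP. The saddle point has C6-N8 with a bond order of 0.20 at the transition state and C6-C4 with a bond order of 0.86. The two ring bonds stand at N8-O9 with a bond order of 0.34 and C2-O5 with a bond order of 0.27. Of the bonds that remain in the fragments, the calculation has C4-O5 with a bond order of 1.46 and O9-C2 with a bond order of 1.64. Measured along the way to the products, C6-N8 has covered 18% of the way to its product bond order, and C6-C4 has covered 20% of the way to its product bond order. For the ring bonds, N8-O9 has covered 66% of the way to its product bond order, and C2-O5 has covered 73% of the way to its product bond order. On average the four forming and breaking bonds stand at 44% of their change in bond order. As to the look of the whole saddle point, the blind forecast that the transition state would be central holds: this is a central transition state.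

The bond changes come with a synchronicity of 0.62 at the transition state. The path has a single stage. Along the path N8-O9 changes before C6-C4, and along the path C2-O5 changes before C6-C4. The motion across the saddle point can be read bond by bond. Of the stretching of the four forming and breaking bonds in the imaginary mode, N8-O9 makes up 42%. Of the stretching of the four forming and breaking bonds in the imaginary mode, C2-O5 makes up 36%. Of the stretching of the four forming and breaking bonds in the imaginary mode, C6-N8 makes up 21%. The two oxygens of the opening ring bonds can also be followed by their charges. O5 carries a charge of -0.30 e on O5 at the reactant end of the path and a charge of -0.45 e on O5 at the transition state. O9 carries a charge of -0.21 e on O9 at the reactant end of the path and a charge of -0.33 e on O9 at the transition state.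

The energies remain. Here, unless something else is named, an energy here is an enthalpy at ωB97M-V/def2-TZVP on geometries from B3LYP-D3(BJ)/def2-SVP in the gas phase, and a barrier is counted from the reactant at its lowest located minimum. Between the two sides the calculation places a -37.7 kcal/mol reaction energy in enthalpy between the separate, relaxed molecules of the two sides at ωB97M-V/def2-TZVP//B3LYP-D3(BJ)/def2-SVP in the gas phase. The step itself carries a barrier of 42.2 kcal/mol in enthalpy above the reactant at its lowest located minimum at ωB97M-V/def2-TZVP//B3LYP-D3(BJ)/def2-SVP in the gas phase. The blind forecast of 33.0 kcal/mol for the barrier in enthalpy above the reactant at its lowest located minimum at ωB97M-V/def2-TZVP//B3LYP-D3(BJ)/def2-SVP in the gas phase lies 9.2 kcal/mol under the calculated value.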